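`c1coc([S@@:3]([S:5][CH3:8])=[O:6])n1`

The sulfur S3 of `[CH3:8][S:5][S@@:3](=[O:6])c1ncco1` bears an oxazole ring through the ring carbon that lies between oxygen and nitrogen, a doubly bonded oxygen O6 and a second sulfur S5, and S5 bears a methyl group whose carbon is C8. Four bonds separate the methyl hydrogen H8 from O6 along the chain through C8, S5 and S3. The step as drawn is `c1coc([S@@:3]([S:5][CH3:8])=[O:6])n1>>[CH2:8]=[S:5].c1coc([S:3][OH:6])n1`. As drawn, from left to right, this step is a syn elimination of a thiosulfinate over five centres, giving a thiocarbonyl compound and a sulfenic acid. Two bonds break, H8-C8 and S5-S3, and one forms, H8-O6. C8-S5 rises to a double bond, and S3-O6 drops to a single bond. At the transition state the reacting atoms form a ring of five atoms. The products are `C=S` and the sulfenic acid `OSc1ncco1`.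

The forecaster reasoned that H8 sat on an unactivated methyl group. It reasoned that C8 would get no stabilization beyond what the adjacent sulfur could lend. The forecaster inferred the height of the barrier from this unactivated position. The forecaster judged that the new oxygen-hydrogen bond would roughly compensate the lost carbon-hydrogen bond. It expected the new carbon-sulfur pi bond to gain less than the sulfur-sulfur sigma bond would lose. The fragmentation should therefore be uphill before entropy is counted.

Now to the height of the saddle point. The level is ωB97M-V/def2-TZVP//B3LYP-D3(BJ)/def2-SVP in the gas phase, the energies are given in electronic energy and a barrier is counted from the reactant at its lowest located minimum, unless something else is named. The calculation finds a barrier of 27.7 kcal/mol above the reactant at its lowest located minimum, in electronic energy at ωB97M-V/def2-TZVP//B3LYP-D3(BJ)/def2-SVP in the gas phase. The blind forecast of 33.0 kcal/mol for the barrier in electronic energy above the reactant at its lowest located minimum at ωB97M-V/def2-TZVP//B3LYP-D3(BJ)/def2-SVP in the gas phase was 5.3 kcal/mol too high. Zero-point energy is the first correction, and the saddle point then stands at a barrier of 24.4 kcal/mol above the reactant at its lowest located minimum, in electronic energy with zero-point energy at ωB97M-V/def2-TZVP//B3LYP-D3(BJ)/def2-SVP in the gas phase. The enthalpy scale brings a barrier of 23.9 kcal/mol above the reactant at its lowest located minimum, in enthalpy at ωB97M-V/def2-TZVP//B3LYP-D3(BJ)/def2-SVP in the gas phase. The free energy of activation is the difference in Gibbs free energy between the saddle point and the reactant, the quantity that enters the rate through transition-state theory. On that scale the climb comes out as a barrier of 25.0 kcal/mol above the reactant at its lowest located minimum, in free energy (harmonic, 1 atm) at ωB97M-V/def2-TZVP//B3LYP-D3(BJ)/def2-SVP in the gas phase. The treatment of the low modes gives a barrier of 25.0 kcal/mol above the reactant at its lowest located minimum, in free energy (low modes after Grimme, 1 atm) at ωB97M-V/def2-TZVP//B3LYP-D3(BJ)/def2-SVP in the gas phase. The change of standard state gives a barrier of 25.0 kcal/mol above the reactant at its lowest located minimum, in free energy (harmonic, 1 M) at ωB97M-V/def2-TZVP//B3LYP-D3(BJ)/def2-SVP in the gas phase. With both in place the calculation arrives at a barrier of 25.0 kcal/mol above the reactant at its lowest located minimum, in free energy (low modes after Grimme, 1 M) at ωB97M-V/def2-TZVP//B3LYP-D3(BJ)/def2-SVP in the gas phase.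

The path closes with a reaction energy of 16.1 kcal/mol between the minima at the two ends of the path, in electronic energy at ωB97M-V/def2-TZVP//B3LYP-D3(BJ)/def2-SVP in the gas phase. The same minima carry a reaction energy of 7.3 kcal/mol between the minima at the two ends of the path, in electronic energy at B3LYP-D3(BJ)/def2-SVP in the gas phase. Full separation brings a reaction energy of 19.9 kcal/mol between the separate, relaxed molecules of the two sides, in electronic energy at ωB97M-V/def2-TZVP//B3LYP-D3(BJ)/def2-SVP in the gas phase. The blind forecast of 17.0 kcal/mol for the reaction energy in electronic energy between the separate, relaxed molecules of the two sides at ωB97M-V/def2-TZVP//B3LYP-D3(BJ)/def2-SVP in the gas phase was 2.9 kcal/mol too low.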